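Which bonds change between the two sides of this step, and what sits at the atoms involved?

Start at the boron atom of `CO[B:7](OC)[CH2:1][CH:4]=[CH2:5]`: B7 carries two methoxy groups and C1, the methylene end of a three-carbon chain. C1 is joined to C4, which carries one hydrogen, and C4 is joined by a double bond to C5, the methylene at the far end of the chain. The second molecule, `C[CH:9]=[O:2]`, is acetaldehyde: C9 bears a methyl group and a hydrogen and is doubly bonded to O2. The right side holds one molecule, `CO[B:7](OC)[O:2][C@H:9](C)[CH2:5][CH:4]=[CH2:1]`, in which B7 carries three oxygens: those of the two methoxy groups and O2.

As drawn, from left to right, this step is an allylboration of an aldehyde.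

Two bonds are new on the product side: C5-C9 and B7-O2. One bond is gone: C1-B7. Along the chain, C5-C4 drops to a single bond and C4-C1 rises to a double bond. In the former carbonyl group, O2-C9 drops to a single bond. In the product, C5 is a methylene between C9 and C4, and C1 is the methylene end of the double bond. C9 bears O2, its methyl group, its hydrogen and C5, and the product is drawn with one configuration at this carbon.

The comparison is of electronic energies in the gas phase; each reaction energy is taken between the separate, relaxed molecules of the two sides; only the level of the energy changes: the geometries are those of B3LYP-D3(BJ)/def2-SVP.

This step's reaction energy is -45.9 kcal/mol at B3LYP-D3(BJ)/def2-SVP and -44.0 kcal/mol at ωB97M-V/def2-TZVP: the reaction energy shifts by +1.9 kcal/mol.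

In this class, with 98 steps counted, the shift has its median at +2.0 kcal/mol; +0.6 kcal/mol to +2.9 kcal/mol holds eight of ten; among those counted, this step lies inside that span.

With a further step of this class in hand, the reaction energy at ωB97M-V/def2-TZVP is estimated as the one at B3LYP-D3(BJ)/def2-SVP plus 2.0 kcal/mol, give or take 1.4 kcal/mol (how far the span above reaches from its median); the margin is on the shift between the two levels alone, not on how accurate either level is.

Worked on this step, -45.9 kcal/mol plus 2.0 kcal/mol makes -43.9 kcal/mol, against -44.0 kcal/mol at ωB97M-V/def2-TZVP; the difference, 0.1 kcal/mol, is inside the margin.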